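Look first at what sits around the reacting atoms. The diene is `CC[C:2]([CH:7]=[CH2:6])=[CH2:9]`. Its inner carbon C2 carries the ethyl group, and the other inner carbon, C7, carries a hydrogen. The two ends are plain methylenes: C9 is bonded to the ethyl-bearing C2, and C6 is bonded to C7. The other partner is `c1coc(C[CH:3]=[O:5])c1`, an aldehyde. Its carbonyl carbon C3 holds one hydrogen and a methylene that leads to the furan ring, and O5 is bonded to C3 alone.

The carbonyl group adds across the two ends of the diene, and the fork is the question of which end meets which atom. The para pairing, drawn here for the endo path, is `CC[C:2]([CH:7]=[CH2:6])=[CH2:9].c1coc(C[CH:3]=[O:5])c1>>CC[C:2]1=[CH:7][CH2:6][C@H:3](Cc2ccco2)[O:5][CH2:9]1`. In this pairing C6-C3 forms and C9-O5 forms. The meta pairing, again drawn for the endo path, is `CC[C:2]([CH:7]=[CH2:6])=[CH2:9].c1coc(C[CH:3]=[O:5])c1>>CC[C:2]1=[CH:7][CH2:6][O:5][C@@H:3](Cc2ccco2)[CH2:9]1`. In this pairing C9-C3 forms and C6-O5 forms. In both pairings C2-C7 rises to a double bond, C6-C7 drops to a single bond, C2-C9 drops to a single bond and C3-O5 drops to a single bond. The new ring as drawn has six atoms: C2, C7, C6, C3, O5 and C9 in the para product, with C3 and O5 swapped in the meta product. Each pairing goes by two names, endo and exo (the drawn products of the two are mirror images, but the hand drawn at C3 is arbitrary, as each path gives both enantiomers). That gives four paths from the same two molecules: endo para, exo para, exo meta and endo meta.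

From the structures alone, the forecaster reasoned that the filled orbital of the diene would meet the empty orbital of the carbonyl. It reasoned that the ethyl group would raise the electron density and the orbital coefficient at C9 relative to C6. It thought that the empty orbital would be concentrated on C3 rather than on O5. The forecaster expected that the best match would join C9 to C3 and leave O5 to close onto C6. It argued that the para pairing would cost more. The forecaster reasoned that the endo arrangement would bring the furan ring into contact with the diene carbons and the ethyl group. It expected that endo would edge out exo within each pairing, and that the split between meta and para would be the larger effect.

Unless the sentence names something else, read every energy as electronic energy at ωB97M-V/def2-TZVP on geometries from B3LYP-D3(BJ)/def2-SVP in the gas phase and every barrier as measured from the separated molecules. The blind forecast that the barriers would rise in the order the endo meta path, the exo meta path, the endo para path and the exo para path holds as far as the calculation tells them apart: in rising order of the barrier in electronic energy above the separated molecules at ωB97M-V/def2-TZVP//B3LYP-D3(BJ)/def2-SVP in the gas phase: the endo meta path, 22.6 kcal/mol; the endo para path, 23.9 kcal/mol, and the exo meta path, 24.0 kcal/mol, about the same; the exo para path, 25.8 kcal/mol.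

Now put the two endo paths side by side. The endo meta path is favoured over the endo para path, of the paths computed, and the barrier in electronic energy above the separated molecules at ωB97M-V/def2-TZVP//B3LYP-D3(BJ)/def2-SVP in the gas phase of the endo meta path lies 1.3 kcal/mol below that of the endo para path. The meta pairing has its exo form to set against it: the barrier in electronic energy above the separated molecules at ωB97M-V/def2-TZVP//B3LYP-D3(BJ)/def2-SVP in the gas phase of the exo meta path lies 1.4 kcal/mol above that of the endo meta path. The remaining comparison is across both names at once: the barrier in electronic energy above the separated molecules at ωB97M-V/def2-TZVP//B3LYP-D3(BJ)/def2-SVP in the gas phase of the exo para path lies 3.2 kcal/mol above that of the endo meta path.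

What do the four paths release by the time the ring is closed? In rising order of the reaction energy in electronic energy between the separate, relaxed molecules of the two sides at ωB97M-V/def2-TZVP//B3LYP-D3(BJ)/def2-SVP in the gas phase: the endo meta path, -30.3 kcal/mol, and the exo meta path, -30.3 kcal/mol, and the exo para path, -29.5 kcal/mol, about the same; the endo para path, -28.3 kcal/mol. Since enantiomers are equal in energy, the gap between the endo para and exo para products can only come from the conformers computed.

Now the saddle points, where the reacting atoms form a ring of six atoms in all four paths. The bond orders are of Wiberg's kind, in the IAO basis, at B3LYP-D3(BJ)/def2-SVP. For the para pairing the new bonds are C6-C3 and C9-O5. C6-C3 has covered 48% of the way to its product bond order at the transition state of the endo para path, and C9-O5 has covered 34% of the way to its product bond order. C6-C3 has covered 46% of the way to its product bond order at the transition state of the exo para path, and C9-O5 has covered 37% of the way to its product bond order. For the meta pairing the new bonds are C9-C3 and C6-O5. C9-C3 has covered 47% of the way to its product bond order at the transition state of the endo meta path, and C6-O5 has covered 34% of the way to its product bond order. C9-C3 has covered 47% of the way to its product bond order at the transition state of the exo meta path, and C6-O5 has covered 35% of the way to its product bond order.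

Each path also carries a synchronicity. The para paths show a synchronicity of 0.83 at the transition state of the endo para path and a synchronicity of 0.88 at the transition state of the exo para path. The meta paths show a synchronicity of 0.83 at the transition state of the endo meta path and a synchronicity of 0.85 at the transition state of the exo meta path. The transition state is central in all four paths.

A second set of barriers comes with the geometries themselves. The endo paths have a 17.5 kcal/mol barrier in electronic energy above the separated molecules at B3LYP-D3(BJ)/def2-SVP in the gas phase on the endo para path and a 16.7 kcal/mol barrier in electronic energy above the separated molecules at B3LYP-D3(BJ)/def2-SVP in the gas phase on the endo meta path. The exo paths have an 18.9 kcal/mol barrier in electronic energy above the separated molecules at B3LYP-D3(BJ)/def2-SVP in the gas phase on the exo meta path and a 20.0 kcal/mol barrier in electronic energy above the separated molecules at B3LYP-D3(BJ)/def2-SVP in the gas phase on the exo para path.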